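Two bonds have to be made in `C[Si](C)(C)[N:2]=[N+:4]=[N-:6].c1cc([C:9]#[CH:5])ccn1>>C[Si](C)(C)[n:2]1[n:4][n:6][c:9](-c2ccncc2)[cH:5]1`: N2-C5 and N6-C9. The step drawn here, read from left to right, is a 1,3-dipolar cycloaddition of an azide to an alkyne. Partner A is `C[Si](C)(C)[N:2]=[N+:4]=[N-:6]`, which bears N2, N4 and N6, and partner B is `[CH:5]#[C:9]c1ccncc1`, which bears C5 and C9.

No bond has to be broken outright, as drawn: N2-N4, N4-N6 and C5-C9 all stay in the new ring. What sits on the reacting atoms? The trimethylsilyl group stands on N2, the nitrogen that must bond to C5. N4 carries a formal plus charge and N6 a formal minus charge. The pyridine ring stands on C9, the carbon that must bond to N6, while C5 carries only a hydrogen. The two ends of each partner are therefore unlike, and the drawing leaves several things open. How long are the new contacts at the saddle point? How far has each one come? Which partner gives electrons?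

Start with the geometry. The optimised saddle point has N2-C5 at 2.10 Å and N6-C9 at 2.24 Å at the transition state. It shows a single imaginary frequency of 450i cm-1, and of the stretching of the two forming bonds in the imaginary mode, N2-C5 makes up 45%.

By bond order is meant the Wiberg bond order in the IAO basis, by charge the IAO charge, at B3LYP-D3(BJ)/def2-SVP. How far has each new bond come at this point? The calculation finds a bond order of 0.33 for N2-C5 at the transition state and a bond order of 0.28 for N6-C9. Put as progress, the two forming bonds have made 24% of their change in bond order on average, and at the transition state, N2-C5 and N6-C9 are about equally far along. Where does this point lie between the two ends of the path? The transition state is early, and along the path the bonds change in one stage.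

Now the electrons. The frontier orbitals offer one measure: the gap from the HOMO of partner A to the LUMO of partner B at B3LYP-D3(BJ)/def2-SVP, 5.4 eV, is smaller than the gap from the HOMO of partner B to the LUMO of partner A at B3LYP-D3(BJ)/def2-SVP, 7.1 eV. The charges offer another: partner A has given up 0.05 e of charge at the transition state, and partner B has taken up 0.05 e of charge at the transition state.

Energies come next. What follows is enthalpy at ωB97M-V/def2-TZVP on geometries from B3LYP-D3(BJ)/def2-SVP in the gas phase wherever nothing else is named, with each barrier counted from the complex of the two partners. What does it cost to bend each partner into shape? In the calculation, the electronic distortion energy of partner B at B3LYP-D3(BJ)/def2-SVP in the gas phase, 10.0 kcal/mol, is smaller than that of partner A, 19.4 kcal/mol. Against that stands an electronic interaction energy of -12.9 kcal/mol between the two distorted partners at the transition state at B3LYP-D3(BJ)/def2-SVP in the gas phase.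

How high is the climb from the complex? The computed height is a barrier of 25.8 kcal/mol above the complex of the two partners, in enthalpy at ωB97M-V/def2-TZVP//B3LYP-D3(BJ)/def2-SVP in the gas phase. How much does that height depend on the choice of functional? Level after level on the same structures (the saddle point and the minima on both sides, from B3LYP-D3(BJ)/def2-SVP), the barrier in enthalpy above the complex of the two partners in the gas phase reads 22.8 kcal/mol at B3LYP-D3(BJ)/def2-SVP, 23.4 kcal/mol at PBE0-D3(BJ)/def2-TZVP, 27.1 kcal/mol at ωB97X-D/6-311+G(d,p), 28.5 kcal/mol at ωB97X-D/def2-TZVP and 25.8 kcal/mol at ωB97M-V/def2-TZVP. And where does the step end? The path closes with a -62.2 kcal/mol reaction energy between the minima at the two ends of the path, in enthalpy at ωB97M-V/def2-TZVP//B3LYP-D3(BJ)/def2-SVP in the gas phase.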